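Question: for the shift of the methylamino group in `C[NH:8][CH2:3]/[CH:6]=[CH:1]/O>>C[NH:8][C@@H:1](O)[CH:6]=[CH2:3]`, what did a blind forecast say about the barrier, the lengths of the two changing bonds and the position of the transition state, and what does the calculation give for each item?

The forecaster could see the two drawn structures, the bonds that change, and the method and medium to be used. It could see no energy, no geometry of the saddle point, no bond order and no charge. The structures themselves say this. In the reactant `C[NH:8][CH2:3]/[CH:6]=[CH:1]/O` the nitrogen N8 is bonded to the methylene carbon C3; C3 is bonded to C6, and C6 is doubly bonded to C1, which bears the hydroxyl group. In the product `C[NH:8][C@@H:1](O)[CH:6]=[CH2:3]` N8 is bonded to C1, which keeps its hydroxyl group. Between the two pictures N8-C3 breaks and C1-N8 forms. C6-C3 rises to a double bond, and C1-C6 drops to a single bond. The reacting atoms N8, C3, C6 and C1 form a ring of four atoms at the transition state.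

The forecaster reasoned that a nitrogen bridging both ends of the three-carbon chain at once would sit in an awkward four-centred arrangement. It expected the barrier to be raised by this. The forecaster thought that the oxygen of the hydroxyl group would donate into positive charge developing at C1, and that this should bring the barrier under that of a bare hydrocarbon case. The forecaster argued that the bond broken and the bond made are of the same type and that the two sides should be close in stability. It therefore expected a transition state of central position. Both carbon-nitrogen distances should, it thought, be stretched to the same value beyond a normal single bond.

The energies are electronic energies at B3LYP-D3/TZVP in the gas phase, each side as the set optimised it: the energies and the saddle point come from the RGD1 data set, which assigned the saddle point to this reaction with a trained classifier and reports no path followed from it at a DFT level. Ours are the bond orders (Wiberg, IAO basis) and the IAO charges, at B3LYP-D3(BJ)/def2-SVP on the set's geometries. The set lists the step the other way round, so the barrier at the set's level is counted from the set's energies of the saddle point and of the side told here as the reactant.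

The geometry of the saddle point comes before the energies. For the breaking bond the optimised structure has N8-C3 measuring 1.77 Å at the transition state. The forecast of 2.15 Å for N8-C3 is 0.38 Å longer than the calculated value. The forming bond appears as C1-N8 measuring 1.67 Å. On this second distance, the forecast of 2.15 Å for C1-N8 is 0.48 Å longer than the calculated value. Set side by side, C1-N8 at the transition state, 1.67 Å, is shorter than N8-C3, 1.77 Å.

The bond orders describe the same picture, with N8-C3 with a bond order of 0.66 at the transition state and C1-N8 with a bond order of 0.74. The carbon chain has C6-C3 with a bond order of 1.27 and C1-C6 with a bond order of 1.10. As shares of the change between reactant and product, N8-C3 has made 35% of its change in bond order, and C1-N8 has made 73% of its change in bond order. At the transition state, N8-C3 is less advanced than C1-N8. In the mean, the two forming and breaking bonds have made 54% of their change in bond order on average at the transition state. Regarding the position of the saddle point, the blind forecast that the transition state would be central holds: this is a central transition state.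

Now the energies. The two sides are separated by a -3.8 kcal/mol reaction energy. The back reaction faces a 68.7 kcal/mol reverse barrier above the product. In the forward direction the calculation finds a 64.9 kcal/mol barrier above the reactant. As for its height, the blind forecast of 38.0 kcal/mol for the barrier lies 26.9 kcal/mol under the calculated value.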